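The bonds that have to be made and broken are named by the labels in `Cl[C:1]#[N+:9][O-:8].C=CC(=O)OC[CH:2]=[CH2:7]>>C=CC(=O)OC[C@H:2]1[O:8][N:9]=[C:1](Cl)[CH2:7]1`: C1-C7 forms, O8-C2 forms, and the list of bonds that break outright is empty. As drawn, from left to right, this step is a 1,3-dipolar cycloaddition of a nitrile oxide to an alkene. One partner, `[O-:8][N+:9]#[C:1]Cl`, is a nitrile oxide: C1 bears chlorine and is joined by a triple bond to N9, which carries the formal positive charge and bears O8, which carries the formal negative charge. The other partner, `[CH2:7]=[CH:2]COC(=O)C=C`, is allyl acrylate, an ester with two carbon-carbon double bonds. The one that reacts is the allyl double bond C7-C2. C7 is a terminal methylene carbon with two hydrogens, and C2 bears one hydrogen and the methylene group that links it to the ester oxygen. The acrylate double bond, on the acyl side of the ester, holds none of the labelled atoms and stands in the product as drawn. C1 of the nitrile oxide is bonded to C7 of the alkene, and O8 to C2. C1-N9 goes from a triple to a double bond, and C7-C2 drops to a single bond. O8-N9 is drawn as a single bond on both sides. At the saddle point the reacting atoms form a ring of five atoms. The product, `C=CC(=O)OC[C@@H:2]1[CH2:7][C:1](Cl)=[N:9][O:8]1`, has as its new feature a five-membered ring closed through C1-C7 and O8-C2, and the formal charges are gone; chlorine stays on C1, and C2, a stereocentre as drawn, bears O8, its hydrogen and the methylene group of the ester side chain. Counted from the complex of the two partners: electronic energies, gas phase, geometries from B3LYP-D3(BJ)/def2-SVP throughout. From the separated molecules this step's barrier at M06-2X/def2-TZVP reads 10.4 kcal/mol; they first bind to a complex 5.0 kcal/mol below them, and from that complex the barriers here are counted. This step's barrier reads 15.4 kcal/mol at M06-2X/def2-TZVP and 13.1 kcal/mol at ωB97M-V/def2-TZVP, a move by -2.3 kcal/mol. Among the 1,474 steps of its class computed alike the median move is -2.7 kcal/mol; between -3.3 kcal/mol and -1.8 kcal/mol lie eight of ten: this step lies inside that span. What to allow for on a next step of this class computed alike: 0.9 kcal/mol around the barrier at M06-2X/def2-TZVP with the class's median added, as in eight of ten or more of these steps. On this step itself 15.4 kcal/mol with the median added gives 12.7 kcal/mol, 0.4 kcal/mol from the 13.1 kcal/mol at ωB97M-V/def2-TZVP: within that allowance; without the median added the miss is 2.3 kcal/mol; this step is one of the 1,474 steps counted.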